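Which groups sit on or next to the reacting atoms of `CCOc1ccc(-[c:7]2[n:2][s:3][c:1](=O)[o:5]2)cc1>>CCOc1ccc([C:7]#[N+:2][S-:3])cc1.O=[C:1]=[O:5]`? C7 carries an aryl group, a phenyl ring with an ethoxy group at its para position, and is also bonded to N2 and O5. C1 carries a carbonyl oxygen that has no label, and is also bonded to S3 and O5. N2, S3 and O5 bear no substituent: each is bonded to its two neighbours in the heterocycle and to nothing else.

What kind of molecule is the reactant? The reactant `CCOc1ccc(-[c:7]2[n:2][s:3][c:1](=O)[o:5]2)cc1` has a five-membered heterocycle that holds two carbons, a nitrogen, a sulfur and an oxygen. Going round it, the atoms run C7, N2, S3, C1, O5 and back to C7. The aryl group is attached to this heterocycle through a single bond at C7.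

As drawn, from left to right, this step is a loss of carbon dioxide from a 1,3,4-oxathiazol-2-one to a nitrile sulfide.

What do the two products hold? The organic product `CCOc1ccc([C:7]#[N+:2][S-:3])cc1` is an open chain that runs from C7 through N2 to S3, with the aryl group still on C7. As drawn, N2 bears a formal positive charge and S3 a formal negative charge. The second product, `O=[C:1]=[O:5]`, holds C1, O5 and the carbonyl oxygen.

Which bonds must change between these structures? Two bonds break, C7-O5 and S3-C1, and none forms. Both are bonds of the heterocycle. With both gone, the five ring atoms are divided into two sets: C7, N2 and S3 in one product, C1 and O5 in the other. C7-N2 is a bond of the heterocycle in the reactant and is drawn as a triple bond in the nitrile sulfide. C1-O5 is likewise a bond of the heterocycle in the reactant and is drawn as a double bond in carbon dioxide.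

What stands at each end of the two breaking bonds? C7-O5 joins the carbon that bears the aryl group to the ring oxygen. S3-C1 joins the ring sulfur to the carbon that bears the carbonyl oxygen. O5 is thus bonded to both carbons of the heterocycle, and it goes with C1.

Energies are electronic, at B3LYP-D3(BJ)/def2-SVP in the gas phase, counted from the minimum at the reactant end of the path; how far a bond has come means the share made of its change in Wiberg bond order between the path's two ends. This step's barrier is 33.2 kcal/mol and its reaction energy +8.5 kcal/mol. The saddle point has C7-O5 at 2.06 Å (bond order 0.26) and S3-C1 at 2.17 Å (bond order 0.54). At the saddle point the two breaking bonds have come 61% of their way on the mean; its class, 44 steps computed alike, has a median of 62%, with eight of ten from 61% to 63%: this step lies at the lower edge of that span. Of these steps the half with a reaction energy of +8.6 kcal/mol or under has its saddle points at a median of 62%, the other half at 62%: in this class the two halves do not part clearly; this step is of the less uphill half. Three classes computed alike, in the order of their median reaction energies, each with that median and with the median of how far the bonds have come at its saddle points: a 1,3-dipolar cycloaddition of a nitrile imine to an alkyne, 149 steps: -107.9 kcal/mol, 15%; a transfer of two hydrogens from an amine borane to an imine, 36 steps: -19.1 kcal/mol, 38%; this step's class, 44 steps: +8.6 kcal/mol, 62%. Over the steps of this step's class the bond in C7-O5's place is the further along at the saddle point in 100 of every 100, the one in S3-C1's place in 0; in 0 the two are level or no call can be made; in this step C7-O5 is the further along. This step's barrier is better taken from ωB97M-V/def2-TZVP, which on the same geometries gives 40.2 kcal/mol. ωB97M-V/def2-TZVP also gives this step a reaction energy of +17.1 kcal/mol, though it may overshoot there. At ωB97M-V/def2-TZVP the median reaction energy for this step's class would be about +18 kcal/mol in place of +8.6 kcal/mol.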